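What has to be made and broken when `C[C:8]1=[CH:4][CH2:1][N:3]=[N:6][CH2:9]1>>C[C:8]([CH:4]=[CH2:1])=[CH2:9].[N:3]#[N:6]` runs from left to right?

The step drawn here, read from left to right, is a retro-Diels-Alder loss of dinitrogen from a 3,6-dihydropyridazine to a diene.

Two bonds have to break, C1-N3 and C9-N6, and none forms. The reactant is a six-membered ring, running C1, C4, C8, C9, N6, N3 and back to C1, with one double bond between N3 and N6 and another between C4 and C8. Both nitrogen atoms carry no hydrogen. C1 and C9 are methylene carbons, each bonded to one nitrogen atom. C4 carries one hydrogen, and C8 carries a methyl group. The two nitrogen atoms leave as dinitrogen, in which N6-N3 rises to a triple bond. The other product is a diene, the open chain C1, C4, C8, C9, in which C1-C4 and C8-C9 each rise to a double bond and C4-C8 drops to a single bond.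

As its zero a barrier has the reactant at its lowest located minimum; the barriers told here are electronic energies, all at B3LYP-D3(BJ)/def2-SVP; every structure stays as optimised in the gas phase; a solvent model changes the energy alone. For this step a barrier of 10.8 kcal/mol in the gas phase stands beside one of 12.9 kcal/mol in a conductor-like polarizable continuum model of acetonitrile; that makes a shift of +2.1 kcal/mol. In the class as counted, 345 steps, a median shift of +1.9 kcal/mol is found, and a span of +0.8 kcal/mol to +2.3 kcal/mol for eight of ten; this step belongs to those counted and lies within that span. If a further step of this class is in question, the estimate of the barrier in the conductor-like model of acetonitrile is the value in the gas phase plus 1.9 kcal/mol; the margin on that is 1.1 kcal/mol, the span's greatest distance from the median; that margin is on the change of medium alone; the margin of this class is larger than half of its median shift (1.1 kcal/mol against 1.9 kcal/mol): in eight of ten counted steps the barrier shifts the same way, by +0.8 kcal/mol at one end and +2.3 kcal/mol at the other. Carried out on this step, the rule gives 10.8 kcal/mol plus 1.9 kcal/mol, that is 12.7 kcal/mol, while the conductor-like model of acetonitrile gives 12.9 kcal/mol, so that 0.2 kcal/mol lies between the two, inside the margin; the barrier in the gas phase, left as it is, lies 2.1 kcal/mol from the value computed in the conductor-like model of acetonitrile.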